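The molecule holds a piperazine ring and a pair of phenyl rings, joined by open chains: `c1ccccc1CCC([N:1]1[CH2:5][CH2:6][N:3]([CH3:2])[CH2:4][CH2:7]1)CCc1ccccc1`. Each phenyl ring ends a chain of methylene groups, and the chains meet at a single methine carbon, which is bonded to N1 of the piperazine. From N1 the ring runs through C5 and C6 to N3, then through C4 and C7 back to N1. The bridges C5-C6 and C4-C7 thus link the nitrogens on opposite sides of the ring, and every ring bond is single. N3 carries the methyl group C2, and N1 carries the branched chain with its phenyl rings. The origin of both geometries and energies is OrbMol v2, which is a neural network potential. The atoms that move are C4-C7-N1-C5-C6-N3, the whole ring, while the chains and their phenyl rings ride along on N1. What happens here is a piperazine ring moving out of its chair. The drawing leaves several matters open. Which chair does the ring start from, and where does the methyl group sit in it? The chair is the one in which C2 on N3 is equatorial. What shape does the ring reach at the end of the step? A chair stands at the start and a twist-boat at the end. How deeply is the ring folded along the way? The total pucker of the ring goes from 0.57 Å in the chair to 0.59 Å at the saddle and to 0.70 Å in the twist-boat. Each nitrogen carries a substituent and joins a pair of ring bonds. How does the geometry at each nitrogen change? The angle sum at N1 is about 345° in the chair, 353° at the saddle and about 355° in the twist-boat. At the saddle point the angle sum at N3 comes to 330°; it is about 330° in the chair and about 335° in the twist-boat. All these shapes belong to a single energy surface. The potential was fitted to ωB97M-V with def2-TZVPD. What does the passage cost? Barriers start from the starting minimum, as gas-phase electronic energy. Leaving the chair takes a 10.5 kcal/mol barrier. The barrier comes from a single initial conformer. The step ends 9.0 kcal/mol above its start. The twist-boat sits behind a barrier of 1.5 kcal/mol for the way back. The inverted chair lies beyond this step and was not calculated.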